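Both partners can be read straight from the drawing. The azide `C[N:4]=[N+:3]=[N-:8]` bears a methyl group on N4, at one end of its chain of three nitrogen atoms, and N8 at the other end bears no substituent. The alkyne `C[C:7]#[C:6]c1cccc(Cl)c1` has two distinct ends: C7 bears a methyl group and C6 bears a meta-chlorophenyl ring.

Either end of the azide can meet either end of the triple bond, and this gives the fork. Path 1, `C[N:4]=[N+:3]=[N-:8].C[C:7]#[C:6]c1cccc(Cl)c1>>C[n:4]1[n:3][n:8][c:6](-c2cccc(Cl)c2)[c:7]1C`, forms N4-C7 and N8-C6, and the methyl group on C7 comes to stand beside the methylated N4. Path 2, `C[N:4]=[N+:3]=[N-:8].C[C:7]#[C:6]c1cccc(Cl)c1>>C[n:4]1[n:3][n:8][c:7](C)[c:6]1-c1cccc(Cl)c1`, forms N4-C6 and N8-C7, and the aryl ring on C6 comes to stand beside the methylated N4. Each path closes a ring of five atoms.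

From these structures one would expect two opposing pulls. The forecaster reasoned that the aryl ring would polarize the triple bond and that C7 would be the better partner for N8, which would point to path 2. The forecaster argued that path 2 would set the ring against the methyl group on N4 and would twist it out of conjugation. Path 1 should leave the ring free of that twist. The forecaster judged that the methyl group on C7 would worsen the case of path 2 and tip the balance toward path 1. The forecaster expected that path 1 would have the lower barrier, and it guessed a figure for the gap.

Unless something else is named, an energy here is an electronic energy at ωB97M-V/def2-TZVP on geometries from B3LYP-D3(BJ)/def2-SVP in the gas phase and a barrier is counted from the separated molecules. As to the ordering of the two barriers, the blind forecast that path 1 would have the lower barrier does not hold: the barrier in electronic energy above the separated molecules at ωB97M-V/def2-TZVP//B3LYP-D3(BJ)/def2-SVP in the gas phase on path 1, 21.6 kcal/mol, is higher than that on path 2, 20.2 kcal/mol. The size of the gap is a separate question: the blind forecast of 1.2 kcal/mol for the gap by which path 1 would lie below the other, both barriers taken in electronic energy above the separated molecules at ωB97M-V/def2-TZVP//B3LYP-D3(BJ)/def2-SVP in the gas phase, came out 2.6 kcal/mol too large.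

What remains is to follow each path to its saddle point. In both transition states the reacting atoms form a ring of five atoms. The bond orders are of Wiberg's kind, in the IAO basis, at B3LYP-D3(BJ)/def2-SVP.

Take path 1: N4-C7 at the transition state of path 1, 2.21 Å, and N8-C6, 2.21 Å, are about the same. The bond orders of this saddle point speak to the progress of each new bond: N4-C7 has covered 21% of the way to its product bond order at the transition state of path 1, and N8-C6 has covered 21% of the way to its product bond order. Put in terms of that progress, at the transition state of path 1, N8-C6 and N4-C7 are about equally far along.

Path 2 has its own pair of new bonds: N4-C6 at the transition state of path 2, 2.23 Å, is longer than N8-C7, 2.15 Å. Its bond orders give the matching measure: N4-C6 has covered 20% of the way to its product bond order at the transition state of path 2, and N8-C7 has covered 23% of the way to its product bond order. In the calculation, at the transition state of path 2, N8-C7 and N4-C6 are about equally far along. The two saddle points can also be placed along their paths as a whole: the transition state is early in both paths.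

Both barriers are counted from the same separated molecules, and the two can now be set side by side. Path 2 is favoured over path 1, of the paths computed, and the barrier in electronic energy above the separated molecules at ωB97M-V/def2-TZVP//B3LYP-D3(BJ)/def2-SVP in the gas phase of path 2 lies 1.4 kcal/mol below that of path 1.

Two comparisons complete the case. At the product end of each path, the reaction energy in electronic energy between the separate, relaxed molecules of the two sides at ωB97M-V/def2-TZVP//B3LYP-D3(BJ)/def2-SVP in the gas phase on path 1, -74.6 kcal/mol, is lower than that on path 2, -73.2 kcal/mol. A second pair of barriers comes from the method behind the geometries: the barrier in electronic energy above the separated molecules at B3LYP-D3(BJ)/def2-SVP in the gas phase on path 2, 14.8 kcal/mol, is lower than that on path 1, 16.2 kcal/mol.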